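I start with what is drawn: `[CH2:4]=[CH:5][C@H:8]([O:7][C:6](=[NH:3])C(F)(F)F)C(F)F`. C8 carries a difluoromethyl group, O7 and the vinyl group that ends in C4. C6 carries a trifluoromethyl group and stands between O7 and N3.

The step drawn here, read from left to right, is a [3,3]-sigmatropic rearrangement of an allylic imidate to an amide (the Overman type).

The product is `[O:7]=[C:6]([NH:3][CH2:4]/[CH:5]=[CH:8]\C(F)F)C(F)(F)F`. I commit to the bonds. N3-C4 forms. O7-C8 breaks. C6-O7 rises to a double bond, and N3-C6 drops to a single bond. C8-C5 rises to a double bond, and C5-C4 drops to a single bond. The reacting atoms form a ring of six atoms at the transition state, a chair.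

How high is the pass? I take the forecaster's reasoning next. The forecaster reasoned that the trifluoromethyl group would make N3 less basic. A less basic N3 should attack C4 more weakly. The forecaster thought that the same group would loosen the bond at C8 in compensation. The forecaster judged that the difluoromethyl group would disfavour partial positive charge at C8. The cis alkene should push the barrier up a little. The forecaster reasoned that trading an imidate carbon-nitrogen double bond for an amide carbon-oxygen double bond would give the step its driving force.

I need an energy now. Barriers are counted from the reactant at its lowest located minimum; unless something else is named they are given in electronic energy, in the gas phase, at ωB97M-V/def2-TZVP//B3LYP-D3(BJ)/def2-SVP. For the climb from the imidate to the saddle point, the calculation finds a 40.1 kcal/mol barrier in electronic energy above the reactant at its lowest located minimum at ωB97M-V/def2-TZVP//B3LYP-D3(BJ)/def2-SVP in the gas phase. The blind forecast of 28.0 kcal/mol for the barrier in electronic energy above the reactant at its lowest located minimum at ωB97M-V/def2-TZVP//B3LYP-D3(BJ)/def2-SVP in the gas phase came out 12.1 kcal/mol too low.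

Now I go to the far end of the step. The two sides are separated by a -14.9 kcal/mol reaction energy in electronic energy between the separate, relaxed molecules of the two sides at ωB97M-V/def2-TZVP//B3LYP-D3(BJ)/def2-SVP in the gas phase. On the energy of the whole step, the blind forecast of -18.0 kcal/mol for the reaction energy in electronic energy between the separate, relaxed molecules of the two sides at ωB97M-V/def2-TZVP//B3LYP-D3(BJ)/def2-SVP in the gas phase came out 3.1 kcal/mol too low.

I keep the saddle point and ask what the method does to its height. On the geometries optimised at B3LYP-D3(BJ)/def2-SVP, the saddle point's and those of the minima on both sides, the barrier in electronic energy above the reactant at its lowest located minimum in the gas phase comes to 34.3 kcal/mol at B3LYP-D3(BJ)/def2-SVP, 35.1 kcal/mol at B3LYP/6-31G(d), 39.9 kcal/mol at M06-2X/6-31G(d) and 40.1 kcal/mol at ωB97M-V/def2-TZVP. I set each of the others against the method of the geometry. Set against B3LYP-D3(BJ)/def2-SVP, B3LYP/6-31G(d)//B3LYP-D3(BJ)/def2-SVP moves the barrier, counted from the reactant at its lowest located minimum, by 0.8 kcal/mol, which counts as about the same, both in electronic energy in the gas phase. One more comparison remains. Set against B3LYP-D3(BJ)/def2-SVP, M06-2X/6-31G(d)//B3LYP-D3(BJ)/def2-SVP raises the barrier, counted from the reactant at its lowest located minimum, by 5.6 kcal/mol, both in electronic energy in the gas phase.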